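`OCC#C[C@@H]1[NH:7][CH2:1]1`

Start with what you can read off the drawing: the reacting atoms N7 and C1 are neighbours in a three-membered ring, and the third ring atom, a carbon bonded to both, bears a hydrogen and a side chain: `OCC#C[C@@H]1[NH:7][CH2:1]1>>OCC#C[C@@H]1[NH2+:7][CH-:1]1`. In this step, as in every member of its class, a hydrogen-nitrogen bond forms and a carbon-hydrogen bond breaks; the members are steps that start from one molecule, all from two public data sets and recomputed here. In the steps of one class the same bonds change and the same ones share an atom; the members have at most 9 non-hydrogen atoms.

What is the reactant? It is a neutral aziridine with one stereocentre, the ring carbon that bears the side chain. That chain starts with a carbon-carbon triple bond joined directly to the ring, and it ends in a methylene carbon bearing a hydroxyl group. What sits on the reacting atoms? N7 bears one hydrogen and no formal charge, and C1 is a ring methylene carbon with two hydrogens, one of them H1. Which bonds change? The C1-H1 bond breaks and the N7-H1 bond forms, so H1 passes from one ring atom to its neighbour. What is new in the product? N7 now bears two hydrogens and a formal positive charge, and C1 bears one hydrogen and a formal negative charge, with the molecule neutral overall.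

On geometries from B3LYP-D3(BJ)/def2-SVP throughout: electronic energies in the gas phase, with barriers from the minimum at the reactant end of the path. This step's barrier reads 78.8 kcal/mol at B3LYP/def2-SVP and 78.5 kcal/mol at B3LYP-D3(BJ)/def2-SVP, a move by -0.3 kcal/mol. Its class, 223 steps computed alike, has a median of -0.2 kcal/mol for that change, with eight of ten from -0.6 kcal/mol to +0.2 kcal/mol: this step lies inside that span. The class's median move is small, -0.2 kcal/mol, so it is the allowance that counts; take the barrier at B3LYP/def2-SVP of a next step computed alike and add the median of its class; the barrier at B3LYP-D3(BJ)/def2-SVP should lie within 0.4 kcal/mol of that: in the class itself that held for eight of ten or more of the steps. This step's own barriers, 78.8 kcal/mol at B3LYP/def2-SVP and 78.5 kcal/mol at B3LYP-D3(BJ)/def2-SVP, differ by 0.3 kcal/mol; adding the median gives 78.6 kcal/mol and leaves 0.1 kcal/mol: within the allowance. This step is itself among the 223 steps counted.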